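Notes to self, starting with what sits on and next to the reacting atoms in `CC(C)(C)/[C:4]([CH:1]=[CH2:7])=[CH:8]/[C:3](C)=[C:6]=O>>CC(C)(C)[C:4]1=[CH:1][CH2:7][C:6](=O)[C:3](C)=[CH:8]1`. As drawn, from left to right, this step is a six-electron ring closure of a dienylketene to a cyclohexa-2,4-dienone. In the reactant `CC(C)(C)/[C:4]([CH:1]=[CH2:7])=[CH:8]/[C:3](C)=[C:6]=O`, C6 is the ketene carbon: it carries the oxygen by a double bond and has a second double bond to C3. C3 carries a methyl group and a single bond to C8. C8 bears one hydrogen and has a double bond to C4. C4 carries the tert-butyl group and the vinyl group, whose inner carbon is C1 and whose methylene end is C7. The one new bond is C6-C7, between the ketene carbon and the methylene end. C3-C8 rises to a double bond, and C4-C1 rises to a double bond. C6-C3 drops to a single bond, C8-C4 drops to a single bond, and C1-C7 drops to a single bond. New in `C[C:3]1=[CH:8][C:4](C(C)(C)C)=[CH:1][CH2:7][C:6]1=O` is the six-membered carbon ring, with C6 now a ring carbonyl carbon and C7 a ring methylene between C1 and C6. Barriers from the reactant at its lowest located minimum, in electronic energy, in the gas phase, on geometries optimised at B3LYP-D3(BJ)/def2-SVP. The barrier of this step: 6.9 kcal/mol at B3LYP/def2-SVP; 6.4 kcal/mol at B3LYP-D3(BJ)/def2-SVP; the move, -0.5 kcal/mol. In its class, 115 steps computed alike, the same change comes to -2.0 kcal/mol in the median and to between -3.6 kcal/mol and -1.0 kcal/mol in eight of ten: this step lies over the upper end of that span. The barrier at B3LYP-D3(BJ)/def2-SVP of a next step computed alike is estimated by its barrier at B3LYP/def2-SVP with the class's median added, give or take 1.6 kcal/mol: in the class itself that held for eight of ten or more of the steps. Taken as it is, this step's barrier at B3LYP/def2-SVP misses the one at B3LYP-D3(BJ)/def2-SVP by 0.5 kcal/mol; with the median added it reads 4.9 kcal/mol and misses by 1.5 kcal/mol: within the allowance; for this one step adding the median widens the miss; the allowance is the greater distance from the median to an end of the span, so a step past the end nearer the median may still lie within it. The 115 steps counted include this step.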